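Let us begin with what the two paths share, and that is everything on the left of the arrow. One partner is `C/[N+:4]([CH2-:5])=[CH:2]\C`. Reading along its chain, we have C5, a methylene end with a formal negative charge; then N4, with a formal positive charge and a methyl group of its own; then C2, bound to N4 by a double bond and carrying one hydrogen and a methyl group. The other partner is `CC(C)[C:1]#[C:9]C`, with a triple bond between C1 and C9. C1 carries the isopropyl group and C9 carries a methyl group.

The shared outcome can also be read from the drawing. The ends of the three-atom chain, C2 and C5, each take one end of C1-C9. Two new carbon-carbon bonds form on each path, and the product is a five-membered ring made of C1, C9, C2, N4 and C5. C2-N4 drops to a single bond, and C1-C9 ends up as the ring's double bond. In both products C2 is drawn as a stereocentre.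

Now the fork. The triple bond has two different ends, and the chain has two different ends, and there are two ways to pair them. Path 1 joins C2 to C9 and C5 to C1: `C/[N+:4]([CH2-:5])=[CH:2]\C.CC(C)[C:1]#[C:9]C>>CC(C)[C:1]1=[C:9](C)[C@@H:2](C)[N:4](C)[CH2:5]1`. In this ring the isopropyl-bearing carbon is bonded to the methylene carbon. Path 2 joins C2 to C1 and C5 to C9: `C/[N+:4]([CH2-:5])=[CH:2]\C.CC(C)[C:1]#[C:9]C>>CC(C)[C:1]1=[C:9](C)[CH2:5][N:4](C)[C@H:2]1C`. Here the isopropyl-bearing carbon is bonded to C2, the carbon with the methyl group.

That leaves us with three questions for the board. How far apart are the new bonding partners at each transition state? How evenly do the two new bonds of a path progress? And what barrier does each path have?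

For progress along a bond we keep one convention: the bond orders are of Wiberg's kind, in the IAO basis, at B3LYP-D3(BJ)/def2-SVP.

Take path 1 and walk its two new bonds in to the saddle point. The optimised structure has C2-C9 at 2.58 Å and C5-C1 at 2.51 Å at the transition state of path 1. How do the two bonds compare in progress? C5-C1 and C2-C9 are about equally far along at the transition state of path 1.

Now the same walk on path 2, where C1 and C9 have exchanged partners. Here the calculation finds C2-C1 at 2.59 Å and C5-C9 at 2.51 Å at the transition state of path 2. And the progress of this pair? At the transition state of path 2, C5-C9 and C2-C1 are about equally far along.

Next we want a height for each saddle point. Here the level is ωB97M-V/def2-TZVP//B3LYP-D3(BJ)/def2-SVP in the gas phase, energies are told in electronic energy and a barrier is measured from the separated molecules, save where something else is named. With that written up, the barrier in electronic energy above the separated molecules at ωB97M-V/def2-TZVP//B3LYP-D3(BJ)/def2-SVP in the gas phase on path 2, 0.9 kcal/mol, and that on path 1, 0.8 kcal/mol, are about the same. How wide is the gap? The barrier in electronic energy above the separated molecules at ωB97M-V/def2-TZVP//B3LYP-D3(BJ)/def2-SVP in the gas phase of path 1 and that of path 2 lie 0.1 kcal/mol apart, which counts as about the same. For the verdict, path 1 and path 2 lie too close to name a winner.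

What, then, can we say about the two saddle points side by side? The two paths are about the same in the mean share of their change in bond order that the two forming bonds have made and the synchronicity, all at the transition state. And where do they stand along the reaction coordinate? The transition state is early in both paths.

The two paths do differ in their products, a pair of isomeric rings with the same atoms in a different arrangement. The reaction energy in electronic energy between the separate, relaxed molecules of the two sides at ωB97M-V/def2-TZVP//B3LYP-D3(BJ)/def2-SVP in the gas phase on path 1, -89.6 kcal/mol, is lower than that on path 2, -87.3 kcal/mol.

We finish with the two barriers once more, from the calculation that supplied the geometries: the barrier in electronic energy above the separated molecules at B3LYP-D3(BJ)/def2-SVP in the gas phase on path 2, -1.3 kcal/mol, and that on path 1, -1.5 kcal/mol, are about the same.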